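Reacting atoms, as drawn in `COC(=O)c1ccc([C:9](=[CH2:6])[CH2:8][Se@:5](C)=[O:4])cc1>>COC(=O)c1ccc([C:9]([CH2:6][O:4][Se:5]C)=[CH2:8])cc1`: C9 carries a benzene ring with a methyl ester in the para position, and it has two methylene neighbours, C6 through a double bond and C8 through a single bond. C8 is bonded to Se5, and Se5 carries a methyl group and a doubly bonded oxygen, O4. The step drawn here, read from left to right, is a [2,3]-sigmatropic rearrangement of an allylic sulfoxide or selenoxide (the Mislow-Evans type).

Left side, `[CH2:6]=[C:9]([CH2:8][Se@:5](C)=[O:4])c1ccc(C(=O)OC)cc1`: an allylic selenoxide, neutral as drawn, with C6, C9 and C8 as the allyl unit and a stereo mark on Se5, the only stereocentre drawn. Right side, `[CH2:8]=[C:9]([CH2:6][O:4][Se:5]C)c1ccc(C(=O)OC)cc1`: also neutral, with no stereo mark anywhere, and a chain running from C6 to O4, from O4 to Se5, and from Se5 to its methyl group.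

The new bond on the product side is C6-O4, which joins the former alkene end to the oxygen. The bond that is gone is C8-Se5. C9-C8 rises to a double bond, C6-C9 drops to a single bond, and Se5-O4 drops to a single bond. On the left, C6 carries two hydrogens and its link to C9; on the right, it carries O4 as well. C8 becomes a methylene end with two hydrogens and nothing but C9 as a neighbour. Se5 has three neighbours on the left and two on the right.

One set of geometries, optimised at B3LYP-D3(BJ)/def2-SVP, serves both levels; all energies are electronic energies in the gas phase; reaction energies are differences between the reactant and the product, each at its lowest located minimum. This step's reaction energy reads -15.1 kcal/mol at M06-2X/def2-TZVP and -14.2 kcal/mol at ωB97M-V/def2-TZVP: a shift of +0.9 kcal/mol. Within the class, over 139 counted steps, the shift has a median of +1.4 kcal/mol, eight of ten from 0.0 kcal/mol to +2.2 kcal/mol; among those counted, this step lies inside that span. With a further step of this class in hand, the reaction energy at ωB97M-V/def2-TZVP is estimated as the one at M06-2X/def2-TZVP plus 1.4 kcal/mol, allowing 1.4 kcal/mol, as far as that span reaches from the median; it is the shift's spread that the margin measures: how near either level comes to the true value is another matter. For this step the rule yields -15.1 kcal/mol plus 1.4 kcal/mol, that is -13.7 kcal/mol; at ωB97M-V/def2-TZVP the calculation gives -14.2 kcal/mol; 0.5 kcal/mol apart, inside the margin.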